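`C[CH:2]=[N+:7]=[N-:4].C[C:5]#[N:3]`

Two bonds have to be made here: N4-N3 forms and C2-C5 forms. Nothing is marked as breaking. The partners are `C[CH:2]=[N+:7]=[N-:4]`, which carries a methyl group on C2 and ends in N4, and `C[C:5]#[N:3]`, whose C5 bears a methyl group and is triply bonded to N3. The whole change is `C[CH:2]=[N+:7]=[N-:4].C[C:5]#[N:3]>>C[C:5]1=[N:3][N:4]=[N:7][CH:2]1C`.

Reading the drawn structures, C2 of the three-atom unit C2, N7, N4 joins C5, and N4 at the other end joins N3. The product `C[C:5]1=[N:3][N:4]=[N:7][CH:2]1C` is a ring of five atoms, with both methyl groups on neighbouring ring carbons. Inside the reacting units the drawn bond orders have to give way. C5-N3 drops to a double bond as drawn. C2-N7 drops to a single bond. At the saddle point the reacting atoms form a ring of five atoms.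

What I want from a calculation like this is a height for the climb, and then a sense of what that height depends on. How high is the barrier at the level where the geometries were found? What do the other levels give for the same saddle point and the same minima on both sides? By how much does each of them differ from the geometry's own level?

A word on conventions before any energy: the level is B3LYP-D3(BJ)/def2-SVP in the gas phase and the energies are given in electronic energy, unless something else is named; a barrier is counted from the separated molecules.

With the geometries optimised there and the other levels applied as single points, the barrier in electronic energy above the separated molecules in the gas phase, always with the saddle point and the minima on both sides as optimised at B3LYP-D3(BJ)/def2-SVP, comes to 18.1 kcal/mol at B3LYP-D3(BJ)/def2-SVP, 23.4 kcal/mol at B3LYP/def2-SVP, 23.3 kcal/mol at M06-2X/def2-TZVP and 21.4 kcal/mol at ωB97M-V/def2-TZVP.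

Now the differences against the geometry's own level, taken in the same order of levels. To begin, going from B3LYP-D3(BJ)/def2-SVP to B3LYP/def2-SVP//B3LYP-D3(BJ)/def2-SVP, in electronic energy in the gas phase, raises the barrier, counted from the separated molecules, by 5.2 kcal/mol. Next, going from B3LYP-D3(BJ)/def2-SVP to M06-2X/def2-TZVP//B3LYP-D3(BJ)/def2-SVP, in electronic energy in the gas phase, raises the barrier, counted from the separated molecules, by 5.2 kcal/mol. Finally, going from B3LYP-D3(BJ)/def2-SVP to ωB97M-V/def2-TZVP//B3LYP-D3(BJ)/def2-SVP, in electronic energy in the gas phase, raises the barrier, counted from the separated molecules, by 3.2 kcal/mol.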